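What could the forecaster see? Only the structures, the bonds that change, the level and the medium; every number of the calculation stayed hidden from it. Let us put the step on the board as it saw it: `CC(C)/[CH:4]=[S+:3]/[O-:5].CC(=O)OC[C:1]#[C:2]C>>CC(=O)OC[C:1]1=[C:2](C)[C@H:4](C(C)C)[S:3][O:5]1`.

As drawn, from left to right, this step is a 1,3-dipolar cycloaddition of a sulfine (a thiocarbonyl oxide) to an alkyne.

Partner A is `CC(C)/[CH:4]=[S+:3]/[O-:5]`, which bears S3, C4 and O5, and partner B is `C[C:2]#[C:1]COC(C)=O`, which bears C1 and C2. In the drawing, C4 carries the isopropyl group and is doubly bound to S3, which carries O5. C1 carries the methylene arm with the ester group, and C2 carries the methyl group. Two bonds form, C4-C2 and O5-C1, and the drawn product has a five-membered ring of C1, C2, C4, S3 and O5.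

Now let us follow the forecaster from those drawings. The forecaster reasoned that the softer carbon end of the dipole would pair with C2, so C4-C2 should be the more advanced bond at the saddle point. It reasoned that the harder oxygen end would trail in its bond to C1, and it expected O5-C1 to stay noticeably longer. The forecaster argued that the alkyne would count as unactivated apart from its remote ester, and it expected alkyl substitution on both sides to add to the cost. It expected an entropy penalty for bringing two molecules together to come on top of the electronic barrier. The forecaster judged that the step would be moderately exergonic, and it concluded that the saddle point should be central.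

So we turn to the calculation, and we take the geometry one bond at a time. In the optimised saddle point we find C4-C2 measuring 2.23 Å at the transition state. The forecast of 2.20 Å for C4-C2 is 0.03 Å shorter than the calculated value and counts as a hit. Turning to the oxygen end, the same structure has O5-C1 measuring 2.19 Å. The forecast of 2.45 Å for O5-C1 is 0.26 Å longer than the calculated value. For scale, we write beside these C4-C2 measuring 1.52 Å at the product end of the path and O5-C1 measuring 1.37 Å.

Distances alone give us no common yardstick, so we bring in bond orders. The charges are IAO charges and the bond orders are of Wiberg's kind, in the IAO basis, at B3LYP-D3(BJ)/def2-SVP. The saddle point shows a bond order of 0.34 for C4-C2 at the transition state and a bond order of 0.26 for O5-C1. Within partner A and along the alkyne we read a bond order of 1.34 for C4-S3, a bond order of 1.15 for S3-O5 and a bond order of 2.42 for C2-C1. How far have the two forming bonds come? C4-C2 has covered 34% of the way to its product bond order, and O5-C1 has covered 25% of the way to its product bond order. The two forming bonds have made 29% of their change in bond order on average, and the calculation assigns a synchronicity of 0.84 at the transition state. On the look of the saddle point, the blind forecast that the transition state would be central does not hold: the saddle point is early. Along the path the bonds change in one stage.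

Now the energies come onto the board. Energies are given in free energy (harmonic, 1 atm) at ωB97M-V/def2-TZVP//B3LYP-D3(BJ)/def2-SVP in the gas phase, unless something else is named, and a barrier is counted from the separated molecules. We begin with the frontier orbitals of the two molecules. The gap from the HOMO of partner B to the LUMO of partner A at B3LYP-D3(BJ)/def2-SVP, 5.2 eV, is smaller than the gap from the HOMO of partner A to the LUMO of partner B at B3LYP-D3(BJ)/def2-SVP, 6.9 eV. Partner B has given up 0.04 e of charge at the transition state, and partner A has taken up 0.04 e of charge at the transition state. Looking at single atoms of partner A, we write down -0.37 e on C4 at the reactant end of the path and -0.27 e on C4 at the transition state. Its oxygen has -0.80 e on O5 at the reactant end of the path and -0.73 e on O5 at the transition state.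

What does it cost to bring the two molecules into this shape? The electronic distortion energy of partner A at B3LYP-D3(BJ)/def2-SVP in the gas phase, 12.0 kcal/mol, and that of partner B, 12.2 kcal/mol, are about the same. The 12.0 kcal/mol of electronic energy to distort partner A, the 12.2 kcal/mol of electronic energy to distort partner B and the electronic interaction energy of -13.9 kcal/mol between them add up to the barrier of 10.3 kcal/mol in electronic energy above the separated molecules at B3LYP-D3(BJ)/def2-SVP in the gas phase. For the whole step, the calculation has a -34.9 kcal/mol reaction energy in free energy (harmonic, 1 atm) between the separate, relaxed molecules of the two sides at ωB97M-V/def2-TZVP//B3LYP-D3(BJ)/def2-SVP in the gas phase.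

That leaves the climb itself, which we compare across the methods on one set of structures. Keeping the structures of the saddle point and of the minima on both sides as B3LYP-D3(BJ)/def2-SVP gave them, the barrier in free energy (harmonic, 1 atm) above the separated molecules in the gas phase is 25.2 kcal/mol at B3LYP-D3(BJ)/def2-SVP, 33.0 kcal/mol at PBE0-D3(BJ)/def2-TZVP, 33.0 kcal/mol at ωB97X-D/6-311+G(d,p), 38.8 kcal/mol at ωB97X-D/def2-TZVP and 35.8 kcal/mol at ωB97M-V/def2-TZVP. The blind forecast of 30.0 kcal/mol for the barrier in free energy (harmonic, 1 atm) above the separated molecules at ωB97M-V/def2-TZVP//B3LYP-D3(BJ)/def2-SVP in the gas phase lies 5.8 kcal/mol under the calculated value.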